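`N#Cc1cccc([C:4](=[O:1])[SiH3:9])c1>>N#Cc1cccc([C:4][O:1][SiH3:9])c1`

`c1coc([C:4](=[O:1])[SiH3:9])n1>>c1coc([C:4][O:1][SiH3:9])n1`

Taken from left to right as drawn, each of the two reactions is a 1,2-shift of silicon from carbon to oxygen in an acylsilane.

The 3-cyanophenyl member and the oxazol-2-yl member share one working end: the carbon C4, the oxygen O1 and the silicon Si9 with its three hydrogens. On the left-hand side of each reaction stands an acylsilane, in which C4 carries O1 through a double bond, Si9 through a single bond, and a ring group. On the right-hand side stands an isomer of that molecule, in which Si9 is bonded to O1 and C4 has two bonds, one to O1 and one to the ring group. In both members Si9-O1 is the new bond and Si9-C4 is lost. C4-O1 drops to a single bond. The one group that is changed is the ring group on C4, an atom whose bonds change, and it stands on C4 on both sides. The 3-cyanophenyl member carries a benzene ring, with its cyano group two ring bonds from the point of attachment. The oxazol-2-yl member carries a five-membered ring holding one oxygen and one nitrogen, attached through the ring carbon between those two atoms.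

What is compared throughout is the reaction energy at B3LYP-D3(BJ)/def2-SVP in the gas phase; one definition serves both members: right-hand side less left-hand side, taken between the reactant and the product, each at its lowest located minimum; structures are not part of the comparison: reactants and products are those of B3LYP-D3(BJ)/def2-SVP, and so are the harmonic frequencies; two reaction energies within 1.0 kcal/mol of each other are too close to call; otherwise the more negative one is named as the lower; in the free energies the temperature is 298.15 K and each molecule is an ideal gas at 1 atm.

For the reaction energy in electronic energy the calculation returns 32.7 kcal/mol for the 3-cyanophenyl member and 34.6 kcal/mol for the oxazol-2-yl member; the two differ by 1.9 kcal/mol, with the 3-cyanophenyl member the lower.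

In free energy, 32.5 kcal/mol is computed as the reaction energy of the 3-cyanophenyl member, 34.0 kcal/mol as that of the oxazol-2-yl member: the 3-cyanophenyl member is lower in reaction energy by 1.5 kcal/mol.

The difference, the oxazol-2-yl member's reaction energy less the 3-cyanophenyl member's, is itself a reaction energy: that of a formal exchange, the oxazol-2-yl member's reaction run forwards and the 3-cyanophenyl member's run backwards.

On going from electronic energy to free energy the reaction energy of the 3-cyanophenyl member shifts by -0.2 kcal/mol, the one of the oxazol-2-yl member by -0.6 kcal/mol: the difference goes from +1.9 kcal/mol to +1.5 kcal/mol, a change of 0.4 kcal/mol.

For 98 counted pairs from 80 reactions of the class, one reaction energy shifts by 0.8 kcal/mol and a pair's difference by 0.4 kcal/mol (median sizes); in eight pairs out of ten the difference changes by 0.6 kcal/mol at most; 47 pairs can be ranked in electronic energy, and in free energy the ranking is unchanged in 41, reversed in none and lost, as too close, in 6; this pair is one of the pairs counted for the class.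

Given a further pair from this class, take the difference in free energy to be its value in electronic energy: within 0.6 kcal/mol of that value eight times out of ten; in 41 of the 47 ranked pairs the lower member stays the same; for a single reaction energy the median shift is 0.8 kcal/mol: at least twice a difference's 0.4 kcal/mol; whether the harmonic treatment is right in itself, these counts do not say.

Held against that rule, this pair's difference changes by 0.4 kcal/mol, within the rule's 0.6 kcal/mol; the ranking is the same both times: the 3-cyanophenyl member lies lower in electronic energy and in free energy.

How often such an estimate holds was counted on some computed cases of the class; for further cases it may hold less often.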